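The reactant `CC[C:2]1=[CH:3][CH:6]=[CH:1][C@:8]1(C)[C:9](=O)OC` is a five-membered ring. The ring carbons C2, C3, C6 and C1 carry two double bonds, C2 to C3 and C6 to C1, and C8 closes the ring between C2 and C1. C8 bears a methyl group and the ester group, which is attached through its carbonyl carbon C9. The two ring neighbours of C8 differ: C2 bears an ethyl group and C1 bears a hydrogen. C3 and C6 each bear a hydrogen.

From this one structure the ester group can move to either neighbour of C8, and in both cases C9-C8 breaks. The first path is the shift onto the substituted carbon, drawn as `CC[C:2]1=[CH:3][CH:6]=[CH:1][C@:8]1(C)[C:9](=O)OC>>CC[C@@:2]1([C:9](=O)OC)[CH:3]=[CH:6][CH:1]=[C:8]1C`. Here C9-C2 forms. C2 then bears both the ethyl group and the ester group. C8-C1 and C3-C6 rise to double bonds, while C2-C3 and C6-C1 drop to single bonds. The second path is the shift away from the group, drawn as `CC[C:2]1=[CH:3][CH:6]=[CH:1][C@:8]1(C)[C:9](=O)OC>>CC[C:2]1=[C:8](C)[C@@H:1]([C:9](=O)OC)[CH:6]=[CH:3]1`. Here C9-C1 forms. C1 then bears the ester group and its hydrogen. C8-C2 and C6-C3 rise to double bonds, while C1-C6 and C3-C2 drop to single bonds. The methyl group on C8 and the ethyl group on C2 then flank one double bond.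

The forecaster reasoned that the ethyl group on C2 would stand in the way of the arriving ester group. It reasoned that C2 would become a quaternary centre on that path. The forecaster expected that C1 would receive the ester group with no such obstacle. It thought that a double bond flanked by both alkyl groups would stabilise the product of that shift. The forecaster reasoned that a transition state of this kind would resemble the product in its partly formed bond. The forecaster expected that the shift away from the group would have the lower barrier, and it expected a definite gap between the two barriers.

Barriers are counted from the reactant at its lowest located minimum; unless something else is named they are given in electronic energy, in the gas phase, at ωB97M-V/def2-TZVP//B3LYP-D3(BJ)/def2-SVP. The blind forecast that the shift away from the group path would have the lower barrier holds: the barrier in electronic energy above the reactant at its lowest located minimum at ωB97M-V/def2-TZVP//B3LYP-D3(BJ)/def2-SVP in the gas phase on the shift away from the group path, 32.1 kcal/mol, is lower than that on the shift onto the substituted carbon path, 33.8 kcal/mol. As to the size of the separation, the blind forecast of 2.5 kcal/mol for the gap by which the shift away from the group path would lie below the other, both barriers taken in electronic energy above the reactant at its lowest located minimum at ωB97M-V/def2-TZVP//B3LYP-D3(BJ)/def2-SVP in the gas phase, came out 0.8 kcal/mol too large, which counts as a hit.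

By bond order is meant the Wiberg bond order in the IAO basis, by charge the IAO charge, at B3LYP-D3(BJ)/def2-SVP. Two lengths describe each transition state, those of the bond that breaks and the bond that forms. The shift onto the substituted carbon shows 1.92 Å for C9-C2 and 1.92 Å for C9-C8 at the transition state of the shift onto the substituted carbon path. The shift away from the group shows 1.84 Å for C9-C1 and 1.86 Å for C9-C8 at the transition state of the shift away from the group path, and C9-C8 and C9-C1 are about equally far along at the transition state of the shift away from the group path. As to position along each path, the transition state is central in both paths.

With both barriers in hand, the barrier in electronic energy above the reactant at its lowest located minimum at ωB97M-V/def2-TZVP//B3LYP-D3(BJ)/def2-SVP in the gas phase of the shift away from the group path lies 1.7 kcal/mol below that of the shift onto the substituted carbon path. The shift away from the group path is favoured over the shift onto the substituted carbon path, of the paths computed.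

For the bond that both paths break, C9-C8 at the transition state of the shift away from the group path, 1.86 Å, is shorter than that bond at the transition state of the shift onto the substituted carbon path, 1.92 Å. Two atoms shared by the paths come next: the two paths are about the same in the charge on C9 and the charge on C8, all at the transition state. The receiving carbon carries 0.01 e on C2 at the transition state of the shift onto the substituted carbon path, against -0.15 e on C1 at the transition state of the shift away from the group path. For the products of the two shifts, the reaction energy in electronic energy between the separate, relaxed molecules of the two sides at ωB97M-V/def2-TZVP//B3LYP-D3(BJ)/def2-SVP in the gas phase on the shift onto the substituted carbon path, -0.1 kcal/mol, is higher than that on the shift away from the group path, -1.3 kcal/mol. The closing comparison returns to the barriers: the barrier in electronic energy above the reactant at its lowest located minimum at B3LYP-D3(BJ)/def2-SVP in the gas phase on the shift onto the substituted carbon path, 31.1 kcal/mol, is higher than that on the shift away from the group path, 29.7 kcal/mol.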